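Notes to self on the nitrogen shift in `C/C=C(\N)C(=O)NC`. What the forecaster could see: the two drawn structures, the list of bonds that change, the method and the medium. What it could not see: any energy, any length, any bond order from the calculation.

The reaction as drawn is `C/[CH:7]=[C:2](\N)[C:9](=[O:5])[NH:1]C>>C[C@@H:7]([C:2](N)=[C:9]=[O:5])[NH:1]C`. Reading the structures: N1 carries a methyl group and a hydrogen and sits on the carbonyl carbon C9. C9 is joined to C2, which bears the amino group, and C2 is double-bonded to C7, which bears a methyl group. In the product `C[NH:1][C@@H:7](C)[C:2](N)=[C:9]=[O:5]` the nitrogen has moved. N1-C7 forms. N1-C9 breaks. C2-C7 drops to a single bond, and C9-C2 rises to a double bond, which leaves a cumulated carbon-carbon-oxygen unit at C9. The reacting atoms N1, C9, C2 and C7 make a ring of four atoms at the saddle point.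

Now the forecast, retold briefly. The forecaster reasoned that a shift of this kind through a four-membered arrangement should have poor orbital overlap, so the barrier was expected to be large. It reasoned that cutting the amide carbon-nitrogen bond should cost a great deal. The forecaster judged the product to lie above the starting material in energy, so the transition state was expected to sit toward the product side, that is, late. On geometry, the forecaster pictured the nitrogen roughly midway between its two carbons, and it thought the nitrogen would stay somewhat closer to the carbonyl carbon. The forecaster argued that the breaking bond should be short and stiff, while the forming bond was expected to be still long.

Then the calculation, geometry before energy. At the start the calculation gives N1-C9 measuring 1.37 Å at the reactant end of the path. The saddle point has N1-C7 at 1.93 Å and N1-C9 at 1.54 Å at the transition state. For reference, the finished bond is N1-C7 measuring 1.46 Å at the product end of the path.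

A convention before going on: by bond order is meant the Wiberg bond order in the IAO basis, by charge the IAO charge, at B3LYP-D3(BJ)/def2-SVP. The calculation gives N1-C7 with a bond order of 0.54 at the transition state and N1-C9 with a bond order of 0.82. As progress, N1-C7 has made 53% of its change in bond order, and N1-C9 has made 34% of its change in bond order. On average, the two forming and breaking bonds have made 44% of their change in bond order on average. The calculation also gives a synchronicity of 0.78 at the transition state, and the path has a single stage. The carbon frame of the ring shows C2-C7 with a bond order of 1.20 at the transition state and C9-C2 with a bond order of 1.31.

The charges are worth keeping too. On the carbon that receives the nitrogen, the calculation gives a charge of -0.21 e on C7 at the reactant end of the path and a charge of 0.01 e on C7 at the transition state. On the nitrogen itself it gives a charge of -0.32 e on N1 at the reactant end of the path and a charge of -0.25 e on N1 at the transition state.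

Now the energies, and their convention: the level is ωB97M-V/def2-TZVP//B3LYP-D3(BJ)/def2-SVP in the gas phase and the energies are given in electronic energy, unless something else is named; a barrier is counted from the minimum at the reactant end of the path. The calculation gives a barrier of 64.2 kcal/mol in electronic energy above the minimum at the reactant end of the path at ωB97M-V/def2-TZVP//B3LYP-D3(BJ)/def2-SVP in the gas phase. Across the whole step it gives a reaction energy of 32.4 kcal/mol in electronic energy between the minima at the two ends of the path at ωB97M-V/def2-TZVP//B3LYP-D3(BJ)/def2-SVP in the gas phase.

Verdicts, item by item. On the height: the blind forecast of 56.0 kcal/mol for the barrier in electronic energy above the minimum at the reactant end of the path at ωB97M-V/def2-TZVP//B3LYP-D3(BJ)/def2-SVP in the gas phase came out 8.2 kcal/mol too low. On where the saddle point sits along the path: the blind forecast that the transition state would be late does not hold: this is a central transition state. On the forming bond: the blind forecast of 2.05 Å for N1-C7 at the transition state came out 0.12 Å too long, which counts as a hit. On the breaking bond: the forecast of 1.90 Å for N1-C9 came out 0.36 Å too long.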